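`C[C:3]1=[CH:11][CH2:7][CH2:8][CH:12]=[C:10]1C=O.Cl[C:4]#[CH:9]`

Which bonds have to be made and which broken among H7, H8, C4, C7, C8 and C9 in `C[C:3]1=[CH:11][CH2:7][CH2:8][CH:12]=[C:10]1C=O.Cl[C:4]#[CH:9]>>C[c:3]1[cH:11][cH:7][cH:8][cH:12][c:10]1C=O.Cl[CH:4]=[CH2:9]`?

As drawn, from left to right, this step is a transfer of two hydrogens from a cyclohexadiene to an alkyne, drawn as one step.

The new bonds on the product side are H7-C9 and H8-C4. The bonds that are gone are H7-C7 and C8-H8. H7 passes from C7 to C9, and H8 passes from C8 to C4.

What are the molecules on the two sides? On the left stands `C[C:3]1=[CH:11][CH2:7][CH2:8][CH:12]=[C:10]1C=O`, a six-membered carbon ring with a methyl group on C3 and a formyl group on neighbouring C10. Beside it stands `[CH:9]#[C:4]Cl`, with a carbon-carbon triple bond, C9-C4. On the right stand `Cc1ccccc1C=O`, a benzene ring with its methyl and formyl groups on neighbouring carbons, and `[CH2:9]=[CH:4]Cl`, chloroethene, where C9-C4 is a double bond.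

How do the ring bonds differ? C7-C8, C7-C11 and C8-C12, drawn single on the left, are bonds of the benzene ring on the right. C3-C11 and C12-C10, drawn double on the left, are bonds of that ring too.

What sits at the reacting atoms? C7 and C8 are neighbouring methylene carbons of the ring. C11 links C7 to C3, and C12 links C8 to C10. Chlorine sits on C4 and a hydrogen on C9.

The comparison is of electronic energies in the gas phase; a reaction energy is the difference between the separate, relaxed molecules of the two sides; the geometries come from B3LYP-D3(BJ)/def2-SVP and stay the same at both levels.

From B3LYP-D3(BJ)/def2-SVP to B3LYP-D3(BJ)/def2-TZVP this step's reaction energy goes from -60.5 kcal/mol to -59.4 kcal/mol; the shift is +1.1 kcal/mol.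

Within the class, over 46 counted steps, the same change of level shifts the reaction energy by +0.9 kcal/mol in the median, by +0.6 kcal/mol to +1.4 kcal/mol in eight of ten; this step is not among those counted; it lies inside that span.

Given a further step of the class, add 0.9 kcal/mol to the value at B3LYP-D3(BJ)/def2-SVP, and the result estimates that step's reaction energy at B3LYP-D3(BJ)/def2-TZVP, allowing 0.5 kcal/mol (how far that span reaches from its median); that margin is on the change of level alone; the margin, 0.5 kcal/mol, is more than half of the median's 0.9 kcal/mol: the rule tells which way the reaction energy shifts rather than by how much.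

On this step: -60.5 kcal/mol plus 0.9 kcal/mol gives -59.6 kcal/mol; the value computed at B3LYP-D3(BJ)/def2-TZVP is -59.4 kcal/mol, a gap of 0.2 kcal/mol, inside the margin; without the median shift the two values lie 1.1 kcal/mol apart.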